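`CC(C)C[C:8]1=[C:7](C)[CH2:4][N:9]=[N:2][CH2:3]1`

An isobutyl group sits on C8 and a methyl group on C7 in the molecule on the left of the reaction as drawn: `CC(C)C[C:8]1=[C:7](C)[CH2:4][N:9]=[N:2][CH2:3]1>>CC(C)C[C:8]([C:7](C)=[CH2:4])=[CH2:3].[N:2]#[N:9]`. As drawn, from left to right, this step is a retro-Diels-Alder loss of dinitrogen from a 3,6-dihydropyridazine to a diene.

What is the reactant? It is `C[C:7]1=[C:8](CC(C)C)[CH2:3][N:2]=[N:9][CH2:4]1`, a six-membered ring of four carbons and two nitrogens. N9 and N2 stand next to each other, joined by a double bond. C8 and C7 are joined by the other double bond of the ring, and neither of them bears a hydrogen. C3 links N2 to C8, and C4 links N9 to C7; each of these two carbons is a methylene group with no other substituent.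

Which atoms take part? Every ring atom carries a bond that changes, and the isobutyl and methyl groups carry none.

Which bonds are lost? Two carbon-nitrogen bonds break, C3-N2 and C4-N9, one on either side of the nitrogen pair. These two bonds tie that pair to the carbon frame, so the ring opens and the pair departs as a molecule of its own.

What happens to the bonds that remain? C3-C8 rises to a double bond, C7-C4 rises to a double bond, and C8-C7 drops to a single bond. N9-N2 rises to a triple bond.

What comes out? Two open molecules. One is dinitrogen, `N#N`. The other is the diene `[CH2:4]=[C:7](C)[C:8](=[CH2:3])CC(C)C`, whose two double bonds end in the methylene groups C3 and C4, with the isobutyl and methyl groups on its two inner carbons.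

Gas phase, electronic energies, barriers from the reactant at its lowest located minimum; the geometries come from B3LYP-D3(BJ)/def2-SVP. Between B3LYP-D3(BJ)/def2-SVP and B3LYP-D3(BJ)/def2-TZVP this step's barrier moves by -1.8 kcal/mol: from 12.8 kcal/mol to 11.0 kcal/mol. Of its class 326 steps are computed alike: for them that move has a median of -1.7 kcal/mol, and eight of ten lie between -2.0 kcal/mol and -1.2 kcal/mol: this step lies inside that span. Add the class's median to a barrier at B3LYP-D3(BJ)/def2-SVP: in eight of ten or more of these steps the sum lay within 0.5 kcal/mol of the barrier at B3LYP-D3(BJ)/def2-TZVP; on a next step of the class allow for as much. Tried on this step: 11.1 kcal/mol expected, 11.0 kcal/mol found at B3LYP-D3(BJ)/def2-TZVP: off by 0.1 kcal/mol, inside the allowance.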